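`C[C:9](C)([NH2:1])[CH2:3][O:8]O`

Notes to self, start with the ring: at the saddle point the reacting atoms N1, C9, O8 and C3 form a ring of four atoms, in the step `C[C:9](C)([NH2:1])[CH2:3][O:8]O>>C[C:9](C)([O:8]O)[CH2:3][NH2:1]`. In this step, as in every member of its class, a carbon-nitrogen bond forms, a carbon-oxygen bond forms, a carbon-nitrogen bond breaks and a carbon-oxygen bond breaks; the members are steps that start from one molecule, all from two public data sets and recomputed here. In the steps of one class the same bonds change and the same ones share an atom; the members have at most 9 non-hydrogen atoms. The reactant `C[C:9](C)([NH2:1])[CH2:3][O:8]O` is a neutral open-chain molecule, a primary amine and an organic hydroperoxide at once. C9 bears two methyl groups, the amino group through N1, and the methylene carbon C3, and it carries no hydrogen. C3 bears two hydrogens and the peroxide oxygen O8. O8 is bonded to a second oxygen, which has no label and ends in a hydrogen. N1 bears two hydrogens. C9 and C3 are neighbours, so the amino group and the hydroperoxy group stand on adjacent carbons. Reactant and product are isomers, and the whole change lies in four bonds around those two carbons. C9-N1 breaks and C3-O8 breaks. The product `C[C:9](C)([CH2:3][NH2:1])[O:8]O` is defined by its two new bonds: C3-N1 forms and C9-O8 forms, leaving C3 with the amino group and C9, beside its two methyl groups, with the hydroperoxy group. The two barriers told here count from the minimum at the reactant end of the path; in this class one molecule passes through the saddle point; all at B3LYP-D3(BJ)/def2-SVP, geometries and harmonic frequencies too, as an ideal gas at 298.15 K and 1 atm. The Gibbs free energy of activation is the electronic barrier plus the changes in zero-point energy and thermal enthalpy, plus the entropy term, which is minus the temperature times the change in entropy. In free energy the barrier of this step reads 74.2 kcal/mol, in electronic energy 77.6 kcal/mol: they differ by the correction, -3.4 kcal/mol. By itself the entropy term is -0.6 kcal/mol: on one molecule's way to the saddle point, translation and nearly all rotation stay as they were. 104 of this class's steps give a median correction of -4.1 kcal/mol; their middle four fifths span -5.5 kcal/mol to -2.4 kcal/mol; the step told here lies inside that range. For a further step of the class: its electronic barrier less 4.1 kcal/mol, margin 1.7 kcal/mol: enough in at least four of five counted steps. What the median correction gives here, 73.5 kcal/mol, misses the computed 74.2 kcal/mol by 0.7 kcal/mol: inside the margin.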